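`C=[C:6]([C-:5]=[NH2+:1])/[C:3](O)=C\C`

C3-C5 has to be made and C3-C6 has to be broken in `C=[C:6]([C-:5]=[NH2+:1])/[C:3](O)=C\C>>C=[C:6]=[C:5](/[C:3](O)=C\C)[NH2:1]`. In this step, as in every member of its class, a carbon-carbon bond forms, a carbon-carbon bond breaks, a carbon-carbon single bond becomes a double bond and a carbon-nitrogen double bond becomes a single bond; the members are steps that start from one molecule, all from a public data set and recomputed here. In the steps of one class the same bonds change and the same ones share an atom; the members have at most 9 non-hydrogen atoms. The reactant is one neutral molecule whose drawing carries two formal charges: a minus on C5 and a plus on N1, two atoms joined by a double bond. N1 bears two hydrogens. C5 bears no hydrogen, and its sole neighbours are N1 and C6. C6 is the branch point of the carbon skeleton: it holds C5, C3 and a double bond to a methylene end. C3 carries a hydroxyl group and a double bond to a carbon that bears one hydrogen and a methyl group. C3 is the atom that changes partner: C3-C6 breaks and C3-C5 forms. At C5, C5-N1 drops to a single bond, and C5-C6 rises to a double bond. At the saddle point C3, C5 and C6 form a three-membered ring, and N1 lies outside it. The product is an allene with neutral atoms throughout its drawing: C6 has two double bonds, one to the methylene end and one to C5. Its six carbons make an unbranched chain, and C5 bears C3 and an amino group. B3LYP-D3(BJ)/def2-SVP for energies, geometries and harmonic frequencies alike, an ideal gas at 298.15 K and 1 atm; in this class one molecule passes through the saddle point, and barriers count from the minimum at the reactant end of the path. A free energy of activation holds more than the electronic barrier: the changes in zero-point energy and thermal enthalpy, and the entropy change times minus the temperature. This step's barrier: 34.4 kcal/mol in electronic energy, 32.0 kcal/mol in free energy; the correction is -2.4 kcal/mol. In the 114 steps counted for this class the median correction is -1.3 kcal/mol, four in five from -2.2 kcal/mol to -0.5 kcal/mol; this step's correction lies under that range. With 1.3 kcal/mol taken off, the electronic barrier met the barrier in free energy within 0.9 kcal/mol in at least four of five counted steps; the same serves for a further step of the class. 34.4 kcal/mol less 1.3 kcal/mol leaves 33.1 kcal/mol; computed: 32.0 kcal/mol; the gap, 1.1 kcal/mol, lies outside the margin.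

How often such an estimate holds was counted on some computed cases of the class; for further cases it may hold less often.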